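`Nc1[nH][cH:6][c:5]([OH:2])[n:9]1`

Student: When a paper quotes a barrier for a hydroxyl shift like this one, how much does the number depend on the level that was chosen?

Tutor: Begin with the ring of atoms in which the bonds change. At the saddle point the reacting atoms O2, C5 and C6 form a ring of three atoms. The starting molecule is `Nc1[nH][cH:6][c:5]([OH:2])[n:9]1`, a five-membered ring with two nitrogen atoms, an amino group on the carbon between them, and a hydroxyl group on C5. C5 is bonded to the ring nitrogen N9 on one side and to C6 on the other, and C6 carries a hydrogen atom. The product is `NC1=[N+:9]=[C-:5][C@@H:6]([OH:2])N1`. Reading one drawing against the other, the hydroxyl oxygen moves to the neighbouring carbon: C5-O2 breaks and O2-C6 forms. C6 now holds four single bonds and has become a stereocentre. C5 is left with two neighbours and a formal negative charge, while N9 carries a formal positive charge.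

To put an energy on this step we need a convention, so let me state it once: the level is B3LYP-D3(BJ)/def2-SVP in the gas phase and the energies are given in electronic energy, unless something else is named; a barrier is counted from the minimum at the reactant end of the path. The saddle point and the minima on both sides of it were optimised at that level, and every other level is a single point on those same structures.

That leaves three questions. How high is the climb at the geometry's own level? What do the other three levels make of it? And how do the energies of the two end points of the path compare at each level?

For the climb, the calculation finds that, keeping the structures of the saddle point and of the minima on both sides as B3LYP-D3(BJ)/def2-SVP gave them, the barrier in electronic energy above the minimum at the reactant end of the path in the gas phase is 99.7 kcal/mol at B3LYP-D3(BJ)/def2-SVP, 99.9 kcal/mol at B3LYP/def2-SVP, 98.3 kcal/mol at M06-2X/def2-TZVP and 94.6 kcal/mol at ωB97M-V/def2-TZVP.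

Now the two ends of the path. At the geometry's own level the calculation gives a reaction energy in electronic energy between the minima at the two ends of the path at B3LYP-D3(BJ)/def2-SVP in the gas phase that comes to 61.2 kcal/mol. With the dispersion term left out it gives a reaction energy in electronic energy between the minima at the two ends of the path at B3LYP/def2-SVP//B3LYP-D3(BJ)/def2-SVP in the gas phase that comes to 61.5 kcal/mol. The third level in the series yields a reaction energy in electronic energy between the minima at the two ends of the path at M06-2X/def2-TZVP//B3LYP-D3(BJ)/def2-SVP in the gas phase that comes to 59.3 kcal/mol. The fourth yields a reaction energy in electronic energy between the minima at the two ends of the path at ωB97M-V/def2-TZVP//B3LYP-D3(BJ)/def2-SVP in the gas phase that comes to 56.5 kcal/mol.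

Your question was about the movement of the barrier, and that is answered by taking the levels in the same order against the geometry's own. Set against B3LYP-D3(BJ)/def2-SVP, B3LYP/def2-SVP//B3LYP-D3(BJ)/def2-SVP moves the barrier, counted from the minimum at the reactant end of the path, by 0.2 kcal/mol, which counts as about the same, both in electronic energy in the gas phase. Set against B3LYP-D3(BJ)/def2-SVP, M06-2X/def2-TZVP//B3LYP-D3(BJ)/def2-SVP lowers the barrier, counted from the minimum at the reactant end of the path, by 1.3 kcal/mol, both in electronic energy in the gas phase. Set against B3LYP-D3(BJ)/def2-SVP, ωB97M-V/def2-TZVP//B3LYP-D3(BJ)/def2-SVP lowers the barrier, counted from the minimum at the reactant end of the path, by 5.1 kcal/mol, both in electronic energy in the gas phase.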